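Notes to self on the ring contraction `[H]/[N:9]=[c:6]1\[o:1]o[cH:8][c:3]1N>>N[C:3]([CH:8]1O[O:1]1)=[C:6]=[NH:9]`. Start from what is drawn. The reactant `[H]/[N:9]=[c:6]1\[o:1]o[cH:8][c:3]1N` is a five-membered ring holding two neighbouring oxygen atoms. O1 is bonded to C6 and to the other ring oxygen. C6 carries the exocyclic imine nitrogen N9. C3 sits between C6 and C8 and carries the amino group. C8 bears a hydrogen and is bonded to the second ring oxygen. In the product `[NH:9]=[C:6]=[C:3](N)[CH:8]1O[O:1]1` O1 sits on C8, so a three-membered ring of C8 and the two oxygen atoms hangs on C3. The chain from C3 through C6 to N9 is drawn there with two cumulated double bonds. As for the bookkeeping, C8-O1 forms and C6-O1 breaks. The oxygen-oxygen bond is drawn on both sides. The reacting atoms O1, C6, C3 and C8 form a ring of four atoms at the transition state.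

What would one expect from the structures alone? The forecaster reasoned that the amino group on C3 would push electron density toward C6 as C6-O1 stretches. It reasoned that O1 should therefore detach well before it has a bond to C8. The forecaster thought that closing the small peroxide ring would be the costly part, so that the new bond should come late. The forecaster judged that the step should run uphill, which should place the transition state late and product-like. It expected one continuous stage through a single transition state, and it expected a barrier of ordinary size for a thermal rearrangement.

Now along the path. Two conventions are needed: by bond order is meant the Wiberg bond order in the IAO basis, by charge the IAO charge, and what follows is electronic energy at B3LYP-D3(BJ)/def2-SVP in the gas phase wherever nothing else is named, with each barrier counted from the minimum at the reactant end of the path.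

The thing to look at on the way up is how O1 stands between its two carbon partners. In the calculation, 24% into the stretch of the path in which the bonds change, the electronic energy at B3LYP-D3(BJ)/def2-SVP in the gas phase stands at 33.1 kcal/mol above the minimum at the reactant end of the path; C8-O1 is 2.20 Å long (bond order 0.08), C6-O1 is 1.92 Å long (0.56). What to look at next is where O1 ends up at the product end of the stretch, and what the energy is there. There, 98% into that stretch the energy stands at 54.7 kcal/mol; C8-O1 is 1.52 Å long (bond order 0.86), C6-O1 is 2.46 Å long (0.04).

Between these two points lies the top: the transition state comes at 75% of the stretch of the path in which the bonds change. Where each of the two bonds has its midpoint can be asked separately. For the breaking bond, C6-O1 reaches half of its change at 28% of that stretch. For the forming bond, C8-O1 reaches half of its change at 78% of that stretch. As to the sequence, the blind forecast that C6-O1 would change before C8-O1 along the path holds: along the path C8-O1 lags behind C6-O1. On the place of the saddle point, the forecast that the transition state would be late holds: judged by how far the bond changes have come, the transition state is late. The forecast that the path would run in one stage holds: the path runs in one stage.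

How high is the top? The path's own level gives a 77.5 kcal/mol barrier in electronic energy above the minimum at the reactant end of the path at B3LYP-D3(BJ)/def2-SVP in the gas phase. A single-point check on the same geometries yields a 78.4 kcal/mol barrier in electronic energy above the minimum at the reactant end of the path at ωB97M-V/def2-TZVP//B3LYP-D3(BJ)/def2-SVP in the gas phase. For the height, the blind forecast of 32.0 kcal/mol for the barrier in electronic energy above the minimum at the reactant end of the path at B3LYP-D3(BJ)/def2-SVP in the gas phase was 45.5 kcal/mol too low.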